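How high is the barrier for opening this four-membered ring, and how much does that number depend on the level of theory?

Begin with the bonds, in the step as drawn: `C[C@@:9]1(Oc2ccccc2)[CH:1]=[CH:3][O:6]1>>C/[C:9](Oc1ccccc1)=[CH:1]\[CH:3]=[O:6]`. The ring bond O6-C9 breaks. C1-C9 rises to a double bond, O6-C3 rises to a double bond, and C3-C1 drops to a single bond. Count the ring of the reactant: C9, C1, C3 and O6 make four atoms. C9 carries a methyl group and a phenoxy group, and it keeps both of them in the open chain on the right, where O6 ends the chain as a carbonyl oxygen.

The step drawn here, read from left to right, is a four-electron ring opening of a 2H-oxete.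

The saddle point of this step and the minima on both sides were optimised at B3LYP-D3(BJ)/def2-SVP. Every other level named here is a single point on those same geometries. Three questions are open. How high is the barrier at the geometry's own level? What do the other levels give for this one saddle point? And how far does each of those numbers stand from the first?

The first question needs an energy. What follows is electronic energy at B3LYP-D3(BJ)/def2-SVP in the gas phase wherever nothing else is named, with each barrier counted from the reactant at its lowest located minimum. The geometry's own level yields a barrier of 11.1 kcal/mol in electronic energy above the reactant at its lowest located minimum at B3LYP-D3(BJ)/def2-SVP in the gas phase.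

Now change the basis set alone. The first single point of that kind comes to a barrier of 10.4 kcal/mol in electronic energy above the reactant at its lowest located minimum at B3LYP-D3(BJ)/6-31G(d)//B3LYP-D3(BJ)/def2-SVP in the gas phase. The second comes to a barrier of 9.2 kcal/mol in electronic energy above the reactant at its lowest located minimum at B3LYP-D3(BJ)/def2-TZVP//B3LYP-D3(BJ)/def2-SVP in the gas phase.

Three further levels carry other names. The calculation arrives at a barrier of 13.1 kcal/mol in electronic energy above the reactant at its lowest located minimum at PBE0-D3(BJ)/def2-TZVP//B3LYP-D3(BJ)/def2-SVP in the gas phase. The next single point yields a barrier of 17.2 kcal/mol in electronic energy above the reactant at its lowest located minimum at M06-2X/6-311+G(d,p)//B3LYP-D3(BJ)/def2-SVP in the gas phase. The last of the three comes to a barrier of 15.7 kcal/mol in electronic energy above the reactant at its lowest located minimum at ωB97X-D/def2-SVP//B3LYP-D3(BJ)/def2-SVP in the gas phase.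

What about the two ends of the step, taken as relaxed molecules? The geometry's own level yields a reaction energy of -29.9 kcal/mol in electronic energy between the separate, relaxed molecules of the two sides at B3LYP-D3(BJ)/def2-SVP in the gas phase. In the same order of levels, the next entry is a reaction energy of -29.8 kcal/mol in electronic energy between the separate, relaxed molecules of the two sides at B3LYP-D3(BJ)/6-31G(d)//B3LYP-D3(BJ)/def2-SVP in the gas phase. Then comes a reaction energy of -30.7 kcal/mol in electronic energy between the separate, relaxed molecules of the two sides at B3LYP-D3(BJ)/def2-TZVP//B3LYP-D3(BJ)/def2-SVP in the gas phase. The calculation continues with a reaction energy of -25.6 kcal/mol in electronic energy between the separate, relaxed molecules of the two sides at PBE0-D3(BJ)/def2-TZVP//B3LYP-D3(BJ)/def2-SVP in the gas phase. After that stands a reaction energy of -24.2 kcal/mol in electronic energy between the separate, relaxed molecules of the two sides at M06-2X/6-311+G(d,p)//B3LYP-D3(BJ)/def2-SVP in the gas phase. The final entry is a reaction energy of -25.8 kcal/mol in electronic energy between the separate, relaxed molecules of the two sides at ωB97X-D/def2-SVP//B3LYP-D3(BJ)/def2-SVP in the gas phase.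

That leaves the third question, and we take the barriers again in the same order, each set beside the geometry's own level. For the first basis set, going from B3LYP-D3(BJ)/def2-SVP to B3LYP-D3(BJ)/6-31G(d)//B3LYP-D3(BJ)/def2-SVP, in electronic energy in the gas phase, moves the barrier, counted from the reactant at its lowest located minimum, by 0.6 kcal/mol, which counts as about the same. For the second, going from B3LYP-D3(BJ)/def2-SVP to B3LYP-D3(BJ)/def2-TZVP//B3LYP-D3(BJ)/def2-SVP, in electronic energy in the gas phase, lowers the barrier, counted from the reactant at its lowest located minimum, by 1.9 kcal/mol. With the other names, going from B3LYP-D3(BJ)/def2-SVP to PBE0-D3(BJ)/def2-TZVP//B3LYP-D3(BJ)/def2-SVP, in electronic energy in the gas phase, raises the barrier, counted from the reactant at its lowest located minimum, by 2.1 kcal/mol. Next, going from B3LYP-D3(BJ)/def2-SVP to M06-2X/6-311+G(d,p)//B3LYP-D3(BJ)/def2-SVP, in electronic energy in the gas phase, raises the barrier, counted from the reactant at its lowest located minimum, by 6.2 kcal/mol. And lastly, going from B3LYP-D3(BJ)/def2-SVP to ωB97X-D/def2-SVP//B3LYP-D3(BJ)/def2-SVP, in electronic energy in the gas phase, raises the barrier, counted from the reactant at its lowest located minimum, by 4.6 kcal/mol.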